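Bonds to make and break in `Fc1ccc2c(nc(n2Cc2ccc(cc2)Cl)CC(C[CH2:9])(C)C)c1.C(#N)[CH:5]=[CH2:8]>>c12c(ccc(F)c1)n(c(n2)CC(C)(C[CH2:9][CH2:8][CH:5]C#N)C)Cc1ccc(Cl)cc1`: C9-C8 forms, and C8-C5 falls to a single bond. What happens here is an attack of a carbon radical on an alkene with an acceptor group.

C9 is the methylene radical end of the substrate. Its neighbouring methylene joins a carbon carrying two methyl groups, and that carbon links through another methylene to a benzimidazole ring with a fluorine on its benzene ring and a chlorobenzyl group on nitrogen. In the acrylonitrile, C8 is the terminal methylene carbon, and C5 carries the cyano group and one hydrogen. In the product, C9 and C8 are bonded and the radical centre is C5, beside the cyano group.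

Open questions, then: how close do C9 and C8 come at the saddle point? How long is C8-C5 there, set against its double bond in the acrylonitrile? How high does the barrier lie, and where does the energy finish?

The optimised transition state has C9-C8 of length 2.31 Å in the transition structure, alongside C8-C5 measuring 1.35 Å at the transition state. On the reactant side the acrylonitrile has C8-C5 measuring 1.33 Å at the reactant end. In the product, the same two bonds show a C9-C8 separation of 1.54 Å at the product end and C8-C5 measuring 1.49 Å at the path's end.

For the energies, numbers mean gas-phase free energy (1 atm, 298 K, low modes after Grimme), counted from the two partners' complex. Behind the structures and energies stands a neural network potential named OrbMol v2. The step has an 8.8 kcal/mol barrier. It finishes with a reaction energy of -23.4 kcal/mol between the two end minima. The barrier starts from one arrangement and conformer of the partners, and a lower one is not ruled out. The potential imitates ωB97M-V/def2-TZVPD.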